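Let us put both molecules on the board and read only what is drawn. The azide is `C[Si](C)(C)[N:7]=[N+:6]=[N-:9]`: N7 carries the trimethylsilyl group, N6 is the middle nitrogen with the formal positive charge, and N9 is the terminal nitrogen with the formal negative charge. The alkene is `C/[CH:2]=[CH:5]/[N+](=O)[O-]`: C2 carries the methyl group, C5 carries the nitro group, and the two substituents are drawn trans across the double bond.

The two ends of the azide can meet the two alkene carbons in two ways, and that is our fork. We write one orientation as `C[Si](C)(C)[N:7]=[N+:6]=[N-:9].C/[CH:2]=[CH:5]/[N+](=O)[O-]>>C[Si](C)(C)[N:7]1[N:6]=[N:9][C@@H:5]([N+](=O)[O-])[C@@H:2]1C`. There N7-C2 forms and N9-C5 forms, and we call it the nitro-bearing carbon at terminal nitrogen path. We write the other as `C[Si](C)(C)[N:7]=[N+:6]=[N-:9].C/[CH:2]=[CH:5]/[N+](=O)[O-]>>C[Si](C)(C)[N:7]1[N:6]=[N:9][C@H:2](C)[C@H:5]1[N+](=O)[O-]`. There N7-C5 forms and N9-C2 forms, which puts the nitro group next to the silylated nitrogen in the product; this is the nitro-bearing carbon at substituted nitrogen path. In either drawing the alkene double bond drops to a single bond, and each product is a ring of five atoms with one nitrogen-nitrogen double bond left in it. In each path the reacting atoms form a ring of five atoms at the transition state.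

What is open, then? How far has each new bond come at each saddle point? Where along the path does each saddle point lie? How is the charge spread over the reacting atoms? How high is each barrier from the common starting point, and which product lies where?

Before any bond order goes on the board we fix the convention: by bond order is meant the Wiberg bond order in the IAO basis, by charge the IAO charge, at B3LYP-D3(BJ)/def2-SVP. We begin with the path that joins the nitro-bearing carbon to the terminal nitrogen. In the calculation, N7-C2 has covered 47% of the way to its product bond order at the transition state of the nitro-bearing carbon at terminal nitrogen path, while N9-C5 has covered 34% of the way to its product bond order. We turn to the other orientation, with the nitro-bearing carbon at the substituted nitrogen. Here N7-C5 has covered 36% of the way to its product bond order at the transition state of the nitro-bearing carbon at substituted nitrogen path, and N9-C2 has covered 47% of the way to its product bond order. As for the position along the path, the transition state is central in both paths.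

Now we need energies, and we state once how they are counted: the level is ωB97M-V/def2-TZVP//B3LYP-D3(BJ)/def2-SVP in the gas phase and the energies are given in electronic energy, unless something else is named; a barrier is counted from the separated molecules. Both paths start from the same two separated molecules, which gives us a common zero. The computed result is that going from the nitro-bearing carbon at terminal nitrogen path to the nitro-bearing carbon at substituted nitrogen path raises the barrier in electronic energy above the separated molecules at ωB97M-V/def2-TZVP//B3LYP-D3(BJ)/def2-SVP in the gas phase by 1.5 kcal/mol, from 17.9 kcal/mol to 19.4 kcal/mol. On that footing, the nitro-bearing carbon at terminal nitrogen path is favoured over the nitro-bearing carbon at substituted nitrogen path, of the paths computed. We should be candid with ourselves that the levels tried do not all name the same winner. The geometry's own level is the case in point: the barrier in electronic energy above the separated molecules at B3LYP-D3(BJ)/def2-SVP in the gas phase on the nitro-bearing carbon at terminal nitrogen path, 12.6 kcal/mol, and that on the nitro-bearing carbon at substituted nitrogen path, 12.4 kcal/mol, are about the same.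

What sets the two saddle points apart? We take the charges one atom at a time, starting with the silylated nitrogen. For that atom, the charge on N7 at the transition state of the nitro-bearing carbon at terminal nitrogen path, -0.41 e, and that at the transition state of the nitro-bearing carbon at substituted nitrogen path, -0.40 e, are about the same. Next the terminal nitrogen, which meets a different carbon in each orientation: the charge on N9 at the transition state of the nitro-bearing carbon at terminal nitrogen path, -0.16 e, is more positive than that at the transition state of the nitro-bearing carbon at substituted nitrogen path, -0.19 e. Then the alkene carbons. The optimised saddle point of the terminal-nitrogen orientation shows -0.06 e on C2 at the transition state of the nitro-bearing carbon at terminal nitrogen path and -0.14 e on C5. Its rival, with the nitro-bearing carbon at the substituted nitrogen, shows -0.09 e on C5 at the transition state of the nitro-bearing carbon at substituted nitrogen path and -0.10 e on C2.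

One question is left on the board: where do the two ring products lie relative to the separated starting molecules? For the products, the reaction energy in electronic energy between the separate, relaxed molecules of the two sides at ωB97M-V/def2-TZVP//B3LYP-D3(BJ)/def2-SVP in the gas phase on the nitro-bearing carbon at substituted nitrogen path, -28.2 kcal/mol, is lower than that on the nitro-bearing carbon at terminal nitrogen path, -23.1 kcal/mol.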